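Notes to self on one saddle point and the several numbers it carries. Start with the drawing: `C[C:5](=[O:9])[N-:4][N+:6]#[C:3]c1ccccc1F>>C[c:5]1[o:9][c:3](-c2ccccc2F)[n:6][n:4]1`. On the left, an open chain runs from an acetyl unit through N4 and N6 to C3. C5 carries the methyl group and the carbonyl oxygen O9, and it is bonded to N4, which bears the formal negative charge. Next door, N6 bears the formal positive charge and is triple-bonded to C3. C3 carries the fluorophenyl ring, with the fluorine ortho to the point of attachment. The product on the right has a five-membered ring. Its members are C5, O9, C3, N6 and N4, with the methyl group still on C5 and the fluorophenyl ring still on C3.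

As drawn, from left to right, this step is a ring closure of an N-acyl nitrile imine to a 1,3,4-oxadiazole.

Reading the bonds off the two sides: C3-O9 is the new bond. C5-O9 drops to a single bond, and N4-C5 gains double-bond character. C3-N6 is drawn triple on the left and double in the ring on the right.

Open questions for this step: how high is the saddle point on the way to the ring? What happens to that number when the method changes and the structures stay put? And what happens with a continuum medium around the molecule?

Convention for the rest of these notes: what follows is electronic energy at ωB97M-V/def2-TZVP on geometries from B3LYP-D3(BJ)/def2-SVP in the gas phase wherever nothing else is named, with each barrier counted from the reactant at its lowest located minimum. Closing the ring takes a barrier of 4.6 kcal/mol in electronic energy above the reactant at its lowest located minimum at ωB97M-V/def2-TZVP//B3LYP-D3(BJ)/def2-SVP in the gas phase.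

Now hold the structures still and swap the method. Keeping the structures of the saddle point and of the minima on both sides as B3LYP-D3(BJ)/def2-SVP gave them, the barrier in electronic energy above the reactant at its lowest located minimum in the gas phase is 6.3 kcal/mol at B3LYP-D3(BJ)/def2-SVP, 4.3 kcal/mol at B3LYP-D3(BJ)/6-31G(d), 6.5 kcal/mol at M06-2X/6-31G(d), 6.1 kcal/mol at ωB97X-D/6-311+G(d,p) and 4.6 kcal/mol at ωB97M-V/def2-TZVP. Going through the shifts one at a time, set against B3LYP-D3(BJ)/def2-SVP, B3LYP-D3(BJ)/6-31G(d)//B3LYP-D3(BJ)/def2-SVP lowers the barrier, counted from the reactant at its lowest located minimum, by 2.0 kcal/mol, both in electronic energy in the gas phase. Next, set against B3LYP-D3(BJ)/def2-SVP, M06-2X/6-31G(d)//B3LYP-D3(BJ)/def2-SVP moves the barrier, counted from the reactant at its lowest located minimum, by 0.2 kcal/mol, which counts as about the same, both in electronic energy in the gas phase. Then, set against B3LYP-D3(BJ)/def2-SVP, ωB97X-D/6-311+G(d,p)//B3LYP-D3(BJ)/def2-SVP moves the barrier, counted from the reactant at its lowest located minimum, by 0.2 kcal/mol, which counts as about the same, both in electronic energy in the gas phase.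

On to the continuum models, two for each of two solvents. For the one, going from the gas phase to a conductor-like polarizable continuum model of acetonitrile at B3LYP-D3(BJ)/def2-SVP, in electronic energy, raises the barrier, counted from the reactant at its lowest located minimum, by 1.2 kcal/mol, and going from the gas phase to the SMD (solvation model based on density) continuum model of acetonitrile at B3LYP-D3(BJ)/def2-SVP, in electronic energy, raises the barrier, counted from the reactant at its lowest located minimum, by 1.4 kcal/mol. For the other, going from the gas phase to a conductor-like polarizable continuum model of toluene at B3LYP-D3(BJ)/def2-SVP, in electronic energy, moves the barrier, counted from the reactant at its lowest located minimum, by 0.7 kcal/mol, which counts as about the same, and going from the gas phase to the SMD (solvation model based on density) continuum model of toluene at B3LYP-D3(BJ)/def2-SVP, in electronic energy, raises the barrier, counted from the reactant at its lowest located minimum, by 1.3 kcal/mol.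

Last, where the step leads. The ring closure carries a -39.7 kcal/mol reaction energy in electronic energy between the minima at the two ends of the path at ωB97M-V/def2-TZVP//B3LYP-D3(BJ)/def2-SVP in the gas phase. It also carries a -30.7 kcal/mol reaction energy in electronic energy between the minima at the two ends of the path at B3LYP-D3(BJ)/def2-SVP in the gas phase.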